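Question: which bonds must be made and broken in `[CH:3]#[N+:2][CH2-:9].COC(C[C:8]#[CH:4])OC>>COC(C[C:8]1=[CH:4][CH:3]=[N:2][CH2:9]1)OC`, and what barrier does this step have?

The step drawn here, read from left to right, is a 1,3-dipolar cycloaddition of a nitrile ylide to an alkyne.

The bonds to be made are C3-C4 and C9-C8: two bonds form, and each joins one end of the ylide to one carbon of the alkyne. Every atom keeps the neighbours it had in the reactants. The other change that the drawing shows at the alkyne lies in the bond between its two carbons: C4-C8 is a triple bond in the alkyne and a double bond in the product.

The ylide is a chain of three atoms, two carbons and a nitrogen. C3 carries one hydrogen and is joined to N2 by a triple bond. N2 bears the formal positive charge and is joined by a single bond to C9, a methylene carbon with two hydrogens and the formal negative charge. The ylide has no other substituent.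

The alkyne is terminal: C4 carries one hydrogen, and C8 carries the side chain. That chain is a methylene group joined to a carbon that bears one hydrogen and two methoxy groups, and it stands unchanged in the product. The pairing as drawn joins C3, which bears a hydrogen, to C4, which also bears one, and joins the methylene carbon C9 to C8, the alkyne carbon with the side chain.

The product holds a new five-membered ring of C8, C4, C3, N2 and C9, with a double bond from C3 to N2, the side chain on C8, and no formal charge on any atom.

In this class two molecules meet at the saddle point; level, geometries and harmonic frequencies: B3LYP-D3(BJ)/def2-SVP, gas phase; both barriers count from the separated molecules.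

Added here is the change in zero-point energy, the energy that a molecule's vibrations keep even at absolute zero.

7.4 kcal/mol in electronic energy, 8.4 kcal/mol with zero-point energy: a correction of +1.0 kcal/mol.

31 reactions counted for the class: a median correction of +0.7 kcal/mol, four in five between +0.4 kcal/mol and +1.1 kcal/mol.

Adding 0.7 kcal/mol to the electronic barrier of each of these reactions gave the one with zero-point energy to within 0.4 kcal/mol in at least four cases in five: the margin to keep.

Here: 7.4 kcal/mol plus 0.7 kcal/mol makes 8.1 kcal/mol, against 8.4 kcal/mol computed: 0.3 kcal/mol apart, inside the margin.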